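`O[CH3:6].C[C:8](N)=[O:7]`

A hydroxyl group sits on C6 of methanol, and C6 also carries H6 and two other hydrogens. On C8 of acetamide sit a methyl group and an amino group, and C8 is doubly bonded to O7. Neither molecule bears a formal charge. As drawn, the reaction is `O[CH3:6].C[C:8](N)=[O:7]>>C[C@@:8](N)([OH:7])[CH2:6]O`. Its class: steps of two public data sets, computed anew, in which bonds between the same elements form, break and change their order in the same pattern.

Which atoms take part? Four do: C6 and H6 from methanol, C8 and O7 from acetamide. The hydroxyl group on C6, the two other hydrogens on C6, and the methyl and amino groups on C8 stand on both sides of the arrow with their bonds as drawn.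

Which bonds change? Two bonds form and one breaks. C6-C8 forms, a new carbon-carbon bond that joins the two molecules into one. H6-O7 forms. C6-H6 breaks. C8-O7 drops to a single bond; it stays between the same two atoms and counts among neither the bonds formed nor the bonds broken.

What shape do the reacting atoms take at the saddle point? They form a ring of four atoms. The ring runs C6, H6, O7, C8 and back to C6.

What stands at the reacting atoms in the product, `C[C@@:8](N)([OH:7])[CH2:6]O`? C8 has three neighbours in acetamide and now has four, all different: the methyl group, the amino group, the hydroxyl group made of O7 and the former H6, and the hydroxymethyl group built on C6. The product is drawn with C8 as a stereocentre of one defined configuration. C6 now bears C8, its hydroxyl group and two hydrogens.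

Electronic energies in the gas phase, barriers from the separated molecules; both levels on geometries from B3LYP-D3(BJ)/def2-SVP. 76.7 kcal/mol at M06-2X/def2-TZVP, 77.1 kcal/mol at ωB97M-V/def2-TZVP: this step's barrier moves by +0.4 kcal/mol between the two. Of its class 89 steps are computed alike: for them that move has a median of +0.6 kcal/mol, and eight of ten lie between -0.9 kcal/mol and +1.2 kcal/mol: this step lies inside that span. A next step of this class computed alike: its barrier at M06-2X/def2-TZVP plus the class's median, give or take 1.5 kcal/mol, is what to expect at ωB97M-V/def2-TZVP: it held in eight of ten or more of these steps. For this step too the sum came within the allowance: 77.3 kcal/mol, 0.2 kcal/mol from its barrier at ωB97M-V/def2-TZVP; taken as it is, the barrier at M06-2X/def2-TZVP misses that at ωB97M-V/def2-TZVP by 0.4 kcal/mol; this step is one of the 89 steps counted.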